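`Fc1cccc([N:4]=[N+:1]=[N-:8])c1.C/[CH:9]=[CH:6]/C=O`

Let us draw the ring on the board, the ring of five atoms in which everything happens: N4, N1, N8, C9, C6, and back to N4. Three of these atoms come from the azide `Fc1cccc([N:4]=[N+:1]=[N-:8])c1`, where N4 carries the fluorophenyl group, N1 is the middle nitrogen with the formal positive charge, and N8 is the terminal nitrogen with the formal negative charge. The other two come from the enal `C/[CH:9]=[CH:6]/C=O`, where C9 bears the methyl group and C6 bears the aldehyde group.

Now we read off what has to change to reach `C[C@H:9]1[N:8]=[N:1][N:4](c2cccc(F)c2)[C@@H:6]1C=O`. N4-C6 forms, and this joins the nitrogen that holds the aryl group to the carbon next to the aldehyde. N8-C9 forms, and this joins the terminal nitrogen to the carbon with the methyl group. C6-C9 drops to a single bond. N4-N1 drops to a single bond as well. The product is a five-membered ring with three nitrogens in a row, and the methyl and aldehyde groups stand on its two neighbouring carbons.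

So what do we want to know as we walk along the path? How long are the two new bonds at the reactant end of the stretch, and what does the energy look like there? Where does the transition state lie? How high is the barrier? And where does each new bond get to the midpoint of its own change?

Two conventions go on the board, so that we all read the numbers alike. For the bonds, the bond orders are of Wiberg's kind, in the IAO basis. For the energies, what follows is electronic energy at B3LYP-D3(BJ)/def2-SVP in the gas phase wherever nothing else is named, with each barrier counted from the complex of the two partners.

We begin at the reactant end and look at the two gaps, nitrogen to carbon, across the open ring: at 1% of the stretch of the path in which the bonds change the electronic energy at B3LYP-D3(BJ)/def2-SVP in the gas phase is 9.2 kcal/mol above the complex of the two partners, with N4-C6 at 2.53 Å (bond order 0.04), N8-C9 at 2.58 Å (0.06).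

Next we ask for the shape of the whole profile, whether there is any resting place on the way. In the calculation the path runs in one stage. That leaves one saddle point to locate, and the transition state lies at 47% of the stretch of the path in which the bonds change. On the character of that saddle point, judged by how far the bond changes have come, the transition state is early.

Let us now stand just past the top and look at the same two distances and their bond orders once more: at 50% of the stretch of the path in which the bonds change the electronic energy at B3LYP-D3(BJ)/def2-SVP in the gas phase is 20.0 kcal/mol above the complex of the two partners, with N4-C6 at 2.11 Å (bond order 0.35), N8-C9 at 1.98 Å (0.48).

What about the midpoint of each new bond? For the bond at the methyl-bearing carbon, N8-C9 reaches half of its change at 51% of the stretch of the path in which the bonds change. For the bond at the carbon next to the aldehyde, N4-C6 reaches half of its change at 62% of that stretch.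

That leaves the height of the pass. On the path's own surface the calculation gives a 20.1 kcal/mol barrier in electronic energy above the complex of the two partners at B3LYP-D3(BJ)/def2-SVP in the gas phase. On the same geometries, the second method yields a 24.9 kcal/mol barrier in electronic energy above the complex of the two partners at ωB97M-V/def2-TZVP//B3LYP-D3(BJ)/def2-SVP in the gas phase.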